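I start from the fork. Both paths begin with the same two molecules, the dipole `C[N+:7](=[CH2:3])[CH2-:8]` and the alkene `CCC/[CH:9]=[CH:4]\C`. What differs is the name each path goes by: one is exo, the other endo. The exo path is drawn as `C[N+:7](=[CH2:3])[CH2-:8].CCC/[CH:9]=[CH:4]\C>>CCC[C@H:9]1[CH2:8][N:7](C)[CH2:3][C@H:4]1C` and ends in `CCC[C@H]1CN(C)C[C@H]1C`. The endo path is drawn as `C[N+:7](=[CH2:3])[CH2-:8].CCC/[CH:9]=[CH:4]\C>>CCC[C@@H:9]1[CH2:8][N:7](C)[CH2:3][C@@H:4]1C` and ends in `CCC[C@@H]1CN(C)C[C@@H]1C`.

I read the atoms next. In the dipole, N7 is the middle atom. It carries a methyl group and the formal plus charge. C3 is double-bonded to N7. C8 is singly bonded to N7 and carries the formal minus charge. In the alkene, C4 and C9 share the double bond. C4 carries a methyl group and C9 a propyl group.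

Now I match the ends. C3 meets C4, and C8 meets C9. Two bonds form, C3-C4 and C8-C9, and they are the same two on both paths. C3-N7 drops to a single bond. C4-C9 drops to a single bond. The product ring holds five atoms: N7, C3, C4, C9 and C8. The methyl group on N7 stays where it is. The two product drawings differ in the stereo marks at C4 and C9, but they are mirror images and the hand drawn is arbitrary: each path gives both enantiomers. The list of new bonds alone gives me nothing to separate the paths, and I need the transition states.

Before I go there, I fix my terms: by bond order is meant the Wiberg bond order in the IAO basis, by charge the IAO charge, at B3LYP-D3(BJ)/def2-SVP. I write down what is open. At each transition state, which of the two new bonds has come further? How high is each barrier? How wide is the gap between them? Where on the path does each transition state stand? Do the charges or the bond changes at the two transition states differ? Do the two products differ in energy?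

I walk the exo path. At its transition state the reacting atoms form a ring of five atoms. As for the two new bonds, C3-C4 and C8-C9 are about equally far along at the exo transition state.

I walk the endo path the same way. Its reacting atoms also form a ring of five atoms at the transition state. Here, C3-C4 and C8-C9 are about equally far along at the endo transition state.

Now I need energies. The setting, unless another is named: electronic energy, ωB97M-V/def2-TZVP//B3LYP-D3(BJ)/def2-SVP, the gas phase, with a barrier measured from the separated molecules.

I put the two paths side by side, and in the calculation from the exo path to the endo path the barrier in electronic energy above the separated molecules at ωB97M-V/def2-TZVP//B3LYP-D3(BJ)/def2-SVP in the gas phase goes up by 1.7 kcal/mol, from 1.0 kcal/mol to 2.7 kcal/mol. With both barriers in hand, the exo path is favoured over the endo path, of the paths computed.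

I move to the position of the saddle points. Where do they stand between the starting molecules and the ring? The transition state is early in both paths.

Next I ask about the inside of the two transition states, bond by bond and atom by atom. The two paths are about the same in the mean share of their change in bond order that the two forming bonds have made, the charge on C3, the charge on C8, the charge on C4, the charge on C9 and the synchronicity, all at the transition state.

And the products at the end of each path? The reaction energy in electronic energy between the separate, relaxed molecules of the two sides at ωB97M-V/def2-TZVP//B3LYP-D3(BJ)/def2-SVP in the gas phase on the exo path, -72.0 kcal/mol, and that on the endo path, -72.0 kcal/mol, are about the same.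

One look remains. I take the two barriers again, now at the level that gave the geometries. Computed there, the exo path shows a -1.6 kcal/mol barrier in electronic energy above the separated molecules at B3LYP-D3(BJ)/def2-SVP in the gas phase on the exo path. The endo path comes to a -0.6 kcal/mol barrier in electronic energy above the separated molecules at B3LYP-D3(BJ)/def2-SVP in the gas phase on the endo path.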